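`Fc1ccc(N2[CH2:3][CH:9]=[CH:2][CH2:6]2)cc1`

Start with what sits where in this ring. The nitrogen carries a fluorophenyl group and is bonded to C3 and C6, the two saturated ring carbons. C3 bears H3 and C6 bears H6. Next to C3 stands C9, next to C6 stands C2, and C9 and C2 share the ring double bond. The ring has five atoms. Drawn out, the step is `Fc1ccc(N2[CH2:3][CH:9]=[CH:2][CH2:6]2)cc1>>Fc1ccc(-n2[cH:3][cH:9][cH:2][cH:6]2)cc1.[H][H]`. The step drawn here, read from left to right, is a loss of dihydrogen from a five-membered ring (a 1,4-elimination across the ring).

Reading the drawing, H3-C3 breaks, C6-H6 breaks and H3-H6 forms. In the drawn ring on the right, C3-C9 rises to a double bond, C2-C6 rises to a double bond and C9-C2 drops to a single bond. The nitrogen keeps its fluorophenyl group throughout.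

The forecaster reasoned that C3 and C6 were equivalent about the nitrogen, so the two carbon-hydrogen bonds should break in unison. It reasoned that the aryl group would act evenly on both sides and that the new bond between H6 and H3 would form at the same time. It concluded that a single transition state would carry the whole step and that no intermediate would appear. That transition state should sit roughly midway along the path. The forecaster argued that the barrier would come from two strong carbon-hydrogen bonds being partly broken while the new bond between the hydrogens was still only forming. It expected the nitrogen lone pair and the aryl conjugation to help slightly.

For what follows, the level is B3LYP-D3(BJ)/def2-SVP in the gas phase, the energies are given in electronic energy and a barrier is counted from the minimum at the reactant end of the path, unless something else is named. By bond order is meant the Wiberg bond order in the IAO basis.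

How high is the pass that H6 and H3 have to cross? The calculation gives a 54.4 kcal/mol barrier in electronic energy above the minimum at the reactant end of the path at ωB97M-V/def2-TZVP//B3LYP-D3(BJ)/def2-SVP in the gas phase. Right beside it comes a 53.6 kcal/mol barrier in electronic energy above the minimum at the reactant end of the path at B3LYP-D3(BJ)/def2-SVP in the gas phase. The blind forecast of 48.0 kcal/mol for the barrier in electronic energy above the minimum at the reactant end of the path at B3LYP-D3(BJ)/def2-SVP in the gas phase proved 5.6 kcal/mol too low.

How many stages does the path have? The blind forecast that the path would run in one stage holds: the path runs in one stage.

Where does the transition state lie? The blind forecast that the transition state would be central holds: early or late is judged here by the bond orders: on average the three forming and breaking bonds have come 45% of their way at the transition state (early under 40%, late over 60%), which makes it central; the place on the way, in per cent of the stretch, is a second measure. 36% of the stretch of the path in which the bonds change lies before the transition state.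

Do C6-H6 and H3-C3 move one after the other? The blind forecast that the two bonds would change together along the path holds: along the path C6-H6 and H3-C3 change together. C6-H6 and H3-C3 are about equally far along at the transition state. As for H3-H6, along the path C6-H6 and H3-H6 change together.

Now look at H3-H6, H3-C3 and C6-H6: once 50% of the stretch of the path in which the bonds change lies behind, the electronic energy at B3LYP-D3(BJ)/def2-SVP in the gas phase has come to 48.8 kcal/mol above the minimum at the reactant end of the path; H3-H6 measures 0.91 Å (bond order 0.64), H3-C3 measures 1.64 Å (0.27), C6-H6 measures 1.65 Å (0.26). Then look at the same three bonds again: once 100% of that stretch lies behind, the energy has come to 21.2 kcal/mol; H3-H6 measures 0.77 Å (bond order 0.93), H3-C3 measures 2.14 Å (0.04), C6-H6 measures 2.14 Å (0.04).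

The point at 100% of that stretch is not the path's end: its energy stands 12.5 kcal/mol above the minimum at the product end of the path. The step has an 8.7 kcal/mol reaction energy in electronic energy between the minima at the two ends of the path at B3LYP-D3(BJ)/def2-SVP in the gas phase.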